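The diene `CO/[CH:8]=[CH:2]/[CH:6]=[CH:5]/C` carries a methoxy group on its terminal carbon C8 and a methyl group on its other terminal carbon C5, with C2 and C6 between them. The aldehyde `FC(F)C[CH:9]=[O:4]` offers the carbonyl atoms C9 and O4, and C9 bears a chain of two carbons that ends in two fluorine atoms. The carbonyl group can add across the two ends of the diene in two orientations, and two bonds form in each. Paths 1 and 2 form C5-C9 and C8-O4, as drawn for path 1: `CO/[CH:8]=[CH:2]/[CH:6]=[CH:5]/C.FC(F)C[CH:9]=[O:4]>>CO[C@H:8]1[CH:2]=[CH:6][C@@H:5](C)[C@@H:9](CC(F)F)[O:4]1`. Paths 3 and 4 form C8-C9 and C5-O4, as drawn for path 3: `CO/[CH:8]=[CH:2]/[CH:6]=[CH:5]/C.FC(F)C[CH:9]=[O:4]>>CO[C@@H:8]1[CH:2]=[CH:6][C@H:5](C)[O:4][C@@H:9]1CC(F)F`. Either way the product holds a ring of six atoms with one double bond. In both orientations C6-C2 rises to a double bond, and C8-C2, C6-C5 and C9-O4 drop to single bonds. In the products of paths 1 and 2 the oxygen O4 sits between C8 and C9, with the methoxy group on C8. In those of paths 3 and 4 it sits between C5 and C9, with the methyl group on C5. Each pair of paths also comes in two shapes: path 1 and path 3 are endo, path 2 and path 4 are exo.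

The forecaster reasoned that the methoxy group on C8 would push electron density along the diene and make C5 the nucleophilic end. It reasoned that C9 would be the electrophilic end of the carbonyl group and O4 its nucleophilic end. The pairing of C5 with C9 and of O4 with C8 should be the matched one, and the forecaster expected that paths 3 and 4 would be mismatched and clearly higher in energy. Within each pair the forecaster expected that the endo path would lie below the exo path. The setting, unless another is named: electronic energy, ωB97M-V/def2-TZVP//B3LYP-D3(BJ)/def2-SVP, the gas phase, with a barrier measured from the separated molecules. The blind forecast that the barriers would rise in the order path 1, path 2, path 3 and path 4 holds: in rising order of the barrier in electronic energy above the separated molecules at ωB97M-V/def2-TZVP//B3LYP-D3(BJ)/def2-SVP in the gas phase: path 1, 17.3 kcal/mol; path 2, 18.6 kcal/mol; path 3, 23.1 kcal/mol; path 4, 24.2 kcal/mol.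

With the four barriers in place, attention moves to the transition states themselves. The bond orders are of Wiberg's kind, in the IAO basis and the charges are IAO charges, at B3LYP-D3(BJ)/def2-SVP. The two new bonds of each path can be followed in turn. C5-C9 stands at 51% of its change in bond order at the transition state of path 1, and C8-O4 stands at 25% of its change in bond order. C5-C9 stands at 51% of its change in bond order at the transition state of path 2, and C8-O4 stands at 28% of its change in bond order. The other orientation brings in a different pair of bonds. C8-C9 stands at 48% of its change in bond order at the transition state of path 3, and C5-O4 stands at 37% of its change in bond order. C8-C9 stands at 49% of its change in bond order at the transition state of path 4, and C5-O4 stands at 40% of its change in bond order.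

Now the paths can be set against each other. Within the pair that forms C5-C9, the barrier in electronic energy above the separated molecules at ωB97M-V/def2-TZVP//B3LYP-D3(BJ)/def2-SVP in the gas phase of path 2 lies 1.3 kcal/mol above that of path 1. Path 1 is favoured over path 2, of the paths computed. Set against path 3, the barrier in electronic energy above the separated molecules at ωB97M-V/def2-TZVP//B3LYP-D3(BJ)/def2-SVP in the gas phase of path 1 lies 5.8 kcal/mol below that of path 3. Set against path 4, the barrier in electronic energy above the separated molecules at ωB97M-V/def2-TZVP//B3LYP-D3(BJ)/def2-SVP in the gas phase of path 1 lies 6.9 kcal/mol below that of path 4. The series as a whole spans a range of 6.9 kcal/mol between the lowest and the highest value of the barrier in electronic energy above the separated molecules at ωB97M-V/def2-TZVP//B3LYP-D3(BJ)/def2-SVP in the gas phase in the series.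

What sets the transition states apart can be asked one question at a time. As to the balance of the two new bonds, at the transition state of path 1, C5-C9 is further along than C8-O4, and at the transition state of path 2, C5-C9 is further along than C8-O4. In position on the path, the transition state of path 1 is early, and the transition state of path 2 is early. For the remaining pair, the transition state of path 3 is central, and the transition state of path 4 is central. The charges come next, beginning with the two ends of the diene, which carry a charge of -0.15 e on C5 at the transition state of path 1 and a charge of 0.20 e on C8. In the other orientation the same two atoms carry a charge of 0.06 e on C8 at the transition state of path 3 and a charge of 0.03 e on C5. At the carbonyl oxygen, in rising order of the charge on O4 at the transition state: path 1, -0.53 e, and path 2, -0.52 e, about the same; path 3, -0.47 e, and path 4, -0.47 e, about the same. Does the charge on O4 go along with the barrier here?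

Among the four paths, in every pair that differs in both, the lower barrier in electronic energy above the separated molecules at ωB97M-V/def2-TZVP//B3LYP-D3(BJ)/def2-SVP in the gas phase goes with the more negative charge on O4 at the transition state; in two further pairs the barrier differs though that charge does not.

Now the reaction energies. In rising order of the reaction energy in electronic energy between the separate, relaxed molecules of the two sides at ωB97M-V/def2-TZVP//B3LYP-D3(BJ)/def2-SVP in the gas phase: path 2, -33.0 kcal/mol; path 1, -30.7 kcal/mol; path 3, -26.3 kcal/mol; path 4, -25.1 kcal/mol. Does the reaction energy go along with the barrier here?

Among the four paths, in five of the six pairs that differ in both, the lower barrier in electronic energy above the separated molecules at ωB97M-V/def2-TZVP//B3LYP-D3(BJ)/def2-SVP in the gas phase goes with the lower reaction energy between the separate, relaxed molecules of the two sides, in the other one with the higher.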